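`C[C:2]#[N+:5][O-:8].C[C:7](C(F)F)=[O:3]`

The one place that changes here is C2, the carbon of the nitrile oxide, and five groups are tried on it: methyl, vinyl, chloro, trifluoromethyl and bromo. The partner stays the same every time, the ketone `C[C:7](=[O:3])C(F)F`, which carries a methyl group and a difluoromethyl group on its carbonyl carbon C7. With the methyl group on C2 the nitrile oxide is `CC#[N+][O-]`, and the whole change is drawn as `C[C:2]#[N+:5][O-:8].C[C:7](C(F)F)=[O:3]>>C[C:2]1=[N:5][O:8][C@@:7](C)(C(F)F)[O:3]1`.

Every member makes the same two new bonds. C2-O3 forms between the nitrile oxide carbon and the ketone oxygen, and O8-C7 forms between the nitrile oxide oxygen and the ketone carbon. Both ends of the chain C2, N5, O8 reach over to the two atoms of the carbonyl, so the reacting atoms form a ring of five atoms at the transition state. O3-C7 drops to a single bond, and C2-N5 goes from the triple bond of the starting material to the double bond of the product.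

What differs sits directly on a reacting atom, C2, and the rest of the nitrile oxide stays as it is. As drawn, the members fall into two sets. In `[O-:8][N+:5]#[C:2]Cl` and `[O-:8][N+:5]#[C:2]Br` a halogen atom is bonded to C2. In `C[C:2]#[N+:5][O-:8]`, `C=C[C:2]#[N+:5][O-:8]` and `[O-:8][N+:5]#[C:2]C(F)(F)F` a carbon atom is bonded to C2, and that carbon bears three hydrogens, a double bond to a methylene end, or three fluorines, in that order.

Three questions come out of this. How high is the barrier for each group? How far have the new bonds come at the transition state? And which other quantity changes from member to member along with the barrier?

For the numbers, the level is ωB97M-V/def2-TZVP//B3LYP-D3(BJ)/def2-SVP in the gas phase, the energies are given in electronic energy and a barrier is counted from the separated molecules, unless something else is named. Start with the methyl and vinyl groups. In the calculation, the barrier in electronic energy above the separated molecules at ωB97M-V/def2-TZVP//B3LYP-D3(BJ)/def2-SVP in the gas phase for the methyl member, 8.7 kcal/mol, and that for the vinyl member, 8.8 kcal/mol, are about the same. Move to the halogen set, and `[O-][N+]#CCl` with the ketone comes out at an 8.0 kcal/mol barrier in electronic energy above the separated molecules at ωB97M-V/def2-TZVP//B3LYP-D3(BJ)/def2-SVP in the gas phase for the chloro member. Two groups remain, and computed side by side, the barrier in electronic energy above the separated molecules at ωB97M-V/def2-TZVP//B3LYP-D3(BJ)/def2-SVP in the gas phase for the trifluoromethyl member, 13.7 kcal/mol, is higher than that for the bromo member, 9.8 kcal/mol. Across the five groups the calculation finds a range of 5.7 kcal/mol between the lowest and the highest value of the barrier in electronic energy above the separated molecules at ωB97M-V/def2-TZVP//B3LYP-D3(BJ)/def2-SVP in the gas phase in the series.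

Now the transition state itself, and how far the two new bonds have come there. By bond order is meant the Wiberg bond order in the IAO basis, by charge the IAO charge, at B3LYP-D3(BJ)/def2-SVP. Seen along the path, the transition state is early in all five members. Bond by bond, with the methyl group on C2, C2-O3 has made 27% of its change in bond order at the transition state of the methyl member, and O8-C7 has made 32% of its change in bond order. Swap in the trifluoromethyl group and look at the same pair: C2-O3 and O8-C7 are about equally far along at the transition state of the trifluoromethyl member. With chlorine on C2, O8-C7 and C2-O3 are about equally far along at the transition state of the chloro member.

C2 carries the varied group and takes up O3. What charge does it hold at the transition state in each member? In rising order of the charge on C2 at the transition state: the bromo member, 0.00 e; the chloro member, 0.06 e; the trifluoromethyl member, 0.09 e; the vinyl member, 0.18 e, and the methyl member, 0.19 e, about the same. Does the charge on C2 go along with the barrier here?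

Among the five members, in four of the six pairs that differ in both, the lower barrier in electronic energy above the separated molecules at ωB97M-V/def2-TZVP//B3LYP-D3(BJ)/def2-SVP in the gas phase goes with the more positive charge on C2 at the transition state, in the other two with the less positive: the two do not go one way together.

The last stop is the product side. Each product keeps the varied group on C2, now a ring carbon bonded to N5 and O3, and C7 still bears its methyl and difluoromethyl groups. How do the five reaction energies line up? In rising order of the reaction energy in electronic energy between the separate, relaxed molecules of the two sides at ωB97M-V/def2-TZVP//B3LYP-D3(BJ)/def2-SVP in the gas phase: the chloro member, -49.2 kcal/mol; the bromo member, -45.9 kcal/mol; the trifluoromethyl member, -43.3 kcal/mol, and the vinyl member, -43.2 kcal/mol, and the methyl member, -42.9 kcal/mol, about the same. Does the reaction energy go along with the barrier here?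

Among the five members, in three of the four pairs that differ in both, the lower barrier in electronic energy above the separated molecules at ωB97M-V/def2-TZVP//B3LYP-D3(BJ)/def2-SVP in the gas phase goes with the lower reaction energy between the separate, relaxed molecules of the two sides, in the other one with the higher; in two further pairs the barrier differs though the reaction energy does not.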